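`C1C[C:7](=[CH2:1])[C:6]1=[CH2:9].COCC[CH:8]=[O:2]`

The diene `[CH2:9]=[C:6]1CC[C:7]1=[CH2:1]` has two exocyclic methylene ends, C1 and C9, on the neighbouring ring carbons C7 and C6, and neither end bears a substituent. The aldehyde carbon C8 of `COCCC=O` bears one hydrogen and a methylene, and that methylene carries the group that is varied. In the reaction as drawn, `C1C[C:7](=[CH2:1])[C:6]1=[CH2:9].COCC[CH:8]=[O:2]>>COCC[C@H:8]1[CH2:9][C:6]2=[C:7](CC2)[CH2:1][O:2]1`, C9-C8 and C1-O2 form, so a ring of six atoms closes through O2, C1, C7, C6, C9 and C8. C8-O2, C7-C1 and C9-C6 each drop to a single bond, and C6-C7 rises to a double bond.

The change is the group on that methylene: methoxymethyl in one member, difluoromethyl in the other, `[O:2]=[CH:8]CC(F)F`. It stands on no reacting atom and next to none, with the methylene between it and C8.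

The forecaster reasoned that the diene would be the electron-rich partner and the aldehyde the electron-poor one. The barrier should then depend on how strongly the group pulls electron density out of the carbonyl. The forecaster judged the difluoromethyl group a strong inductive acceptor and the methoxymethyl group a weak one. It expected the difluoromethyl member to have the lower barrier, by a margin that the intervening methylene would attenuate.

The setting, unless another is named: electronic energy, ωB97M-V/def2-TZVP//B3LYP-D3(BJ)/def2-SVP, the gas phase, with a barrier measured from the separated molecules. The blind forecast that the difluoromethyl member would have the lower barrier holds: the barrier in electronic energy above the separated molecules at ωB97M-V/def2-TZVP//B3LYP-D3(BJ)/def2-SVP in the gas phase for the difluoromethyl member, 23.2 kcal/mol, is lower than that for the methoxymethyl member, 27.3 kcal/mol. On the size of the gap, the blind forecast of 1.5 kcal/mol for the gap by which the difluoromethyl member would lie below the other, both barriers taken in electronic energy above the separated molecules at ωB97M-V/def2-TZVP//B3LYP-D3(BJ)/def2-SVP in the gas phase, came out 2.6 kcal/mol too small. In the calculation, the barrier in electronic energy above the separated molecules at ωB97M-V/def2-TZVP//B3LYP-D3(BJ)/def2-SVP in the gas phase of the difluoromethyl member lies 4.1 kcal/mol below that of the methoxymethyl member.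

The transition states come next. The group's methylene is bonded to C8, the carbon of the new bond C9-C8, and the other new bond is C1-O2. The charges are IAO charges and the bond orders are of Wiberg's kind, in the IAO basis, at B3LYP-D3(BJ)/def2-SVP. At the transition state of the methoxymethyl member, C9-C8 is further along than C1-O2, and C9-C8 is further along than C1-O2 at the transition state of the difluoromethyl member. The transition state is central in both members. The two members are about the same in the mean share of their change in bond order that the two forming bonds have made, the charge on C9, the charge on C1, the charge on C8, the charge on O2 and the synchronicity, all at the transition state.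

Each member ends in its fused product, `COCC[C@H]1CC2=C(CC2)CO1` and `FC(F)C[C@H]1CC2=C(CC2)CO1`. For these end points, the reaction energy in electronic energy between the separate, relaxed molecules of the two sides at ωB97M-V/def2-TZVP//B3LYP-D3(BJ)/def2-SVP in the gas phase for the methoxymethyl member, -21.9 kcal/mol, is higher than that for the difluoromethyl member, -25.2 kcal/mol. For the level of the geometries, the barrier in electronic energy above the separated molecules at B3LYP-D3(BJ)/def2-SVP in the gas phase for the difluoromethyl member, 18.1 kcal/mol, is lower than that for the methoxymethyl member, 22.1 kcal/mol.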